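The ring of atoms in which the bonds change belongs to the saddle point of one reaction, `C=[C:1]([C:2](N)=O)/[C:6](O)=[CH:7]\C>>C=[C:1]=[C:6](O)[C@@H:7](C)[C:2](N)=O`. The class of this step gathers steps that start from one molecule, drawn from two public data sets and recomputed at one level, in each of which, as here, a carbon-carbon bond forms, a carbon-carbon bond breaks, a carbon-carbon single bond becomes a double bond and a carbon-carbon double bond becomes a single bond. In the steps of one class the same bonds change and the same ones share an atom; the members have at most 10 non-hydrogen atoms.

Which atoms make up that ring? At the saddle point the ring of reacting atoms has four members: C1, C2, C7 and C6.

What does the reactant carry at these atoms? It is a diene, its two carbon-carbon double bonds joined by the single bond C1-C6. C1 bears a terminal methylene group through a double bond, and it also bears the amide carbon C2, which holds the carbonyl oxygen and the amino group. C6 bears a hydroxyl group and is double-bonded to C7. C7 bears one hydrogen and a methyl group.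

Which bonds change? C2-C7 forms and C2-C1 breaks. C6-C1 rises to a double bond, and C6-C7 drops to a single bond.

What is new in the product? C1 now stands between two double bonds, one to the methylene carbon and one to C6, which makes the product an allene with the hydroxyl group on C6. C7 now bears the amide group beside its hydrogen and its methyl group, and it is a stereocentre as drawn.

Measured from the minimum at the reactant end of the path, the two barriers share one level, B3LYP-D3(BJ)/def2-SVP in the gas phase, which also gave geometries and harmonic frequencies; in this class one molecule passes through the saddle point. At absolute zero the vibrations still hold energy, the zero-point energy; its change up to the saddle point corrects the electronic barrier. For this step the calculation gives 80.3 kcal/mol in electronic energy and 78.4 kcal/mol with zero-point energy: its correction is -1.9 kcal/mol. Among 812 steps of this class the correction runs from -3.5 kcal/mol to -1.4 kcal/mol in four cases of five, with -2.6 kcal/mol as its median; the step told here lies inside that range. With only the electronic barrier of a further step in hand: take off 2.6 kcal/mol, keep 1.2 kcal/mol as margin; at least four of five counted steps lay inside. For this step the median correction gives 77.7 kcal/mol, the computed barrier 78.4 kcal/mol: a gap of 0.7 kcal/mol, inside the margin.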